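What sits on the reacting atoms, read straight off the drawing: `COc1cccc([C:10](=[O:3])[CH:8]=[C:2]=[O:5])c1.C[C:4]#[CH:7]>>COc1cccc(-[c:10]2[o:3][c:4](C)[cH:7][c:2](=[O:5])[cH:8]2)c1`. As drawn, from left to right, this step is a [4+2] cycloaddition of an alpha-oxoketene with an alkyne to a 4H-pyran-4-one.

Start at the aryl end of the oxoketene. C10 is a ketone carbon, double-bonded to O3 and carrying a phenyl ring with a methoxy group meta to the point of attachment. Next to it stands C8, a carbon with one hydrogen, linking C10 to C2. C2 is the ketene carbon, double-bonded to both C8 and O5 and bearing no hydrogen. The four atoms O3, C10, C8 and C2 form the chain that reacts, and O5 is a terminal oxygen outside that chain.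

The alkyne is unsymmetrical: C4 bears the methyl group and C7 bears the terminal hydrogen.

Two bonds form: O3-C4, between the ketone oxygen and the methyl-bearing alkyne carbon, and C2-C7, between the ketene carbon and the alkyne carbon with the hydrogen. Along the chain, O3-C10 drops to a single bond, C10-C8 rises to a double bond, and C8-C2 drops to a single bond. C4-C7, a triple bond in the alkyne, is a double bond in the product. C2-O5 is drawn double on both sides.

The product carries one new six-membered ring. Going round it, the atoms are C10, O3, C4, C7, C2 and C8. O3 now bridges C10 and C4, and C2 is a ring carbonyl carbon bearing O5.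

Counted from the separated molecules: electronic energies, gas phase, geometries from B3LYP-D3(BJ)/def2-SVP throughout. This step's barrier reads 12.6 kcal/mol at B3LYP-D3(BJ)/def2-SVP and 16.1 kcal/mol at B3LYP-D3(BJ)/def2-TZVP, a move by +3.5 kcal/mol. Eight of ten of the 127 steps of its class computed alike show a move between +2.9 kcal/mol and +4.1 kcal/mol, with a median of +3.4 kcal/mol: this step lies inside that span. For a next step of this class computed alike: add the class's median to the barrier at B3LYP-D3(BJ)/def2-SVP and allow for 0.7 kcal/mol: in eight of ten or more of these steps the sum lay that near the barrier at B3LYP-D3(BJ)/def2-TZVP. For this step too the sum came within the allowance: 16.0 kcal/mol, 0.1 kcal/mol from its barrier at B3LYP-D3(BJ)/def2-TZVP; with nothing added the two barriers lie 3.5 kcal/mol apart; this step is itself among the 127 steps counted.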